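Which bonds have to be made and which broken in `FC(F)[C:2]#[N+:5][S-:3].C[C:1]1=[CH:4]CCC1=O>>C[C@:1]12C(=O)CC[C@H:4]1[C:2](C(F)F)=[N:5][S:3]2`? The step drawn here, read from left to right, is a 1,3-dipolar cycloaddition of a nitrile sulfide to an alkene. You need two new bonds: C2-C4 forms and S3-C1 forms. And what is broken? Nothing comes apart outright in the drawing: C2-N5 drops to a double bond, from the triple bond of the nitrile sulfide, and C4-C1 drops to a single bond, from the double bond of the alkene.

Now take the molecules one by one. What is `FC(F)[C:2]#[N+:5][S-:3]`? It is the nitrile sulfide. C2 is triply bonded to N5, N5 carries a formal positive charge, and S3, bonded to N5, carries a formal negative charge. On C2 sits a difluoromethyl group, whose carbon holds two fluorine atoms and one hydrogen.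

And `C[C:1]1=[CH:4]CCC1=O`? It is the alkene, and a ketone as well: a ring of five carbons with a carbonyl group in it. The double bond of that ring runs between C1 and C4. C1 bears a methyl group and is bonded directly to the carbonyl carbon. C4 bears one hydrogen and is bonded to a methylene group of the ring. You can see that the two ends of the alkene differ: C1 holds no hydrogen, and C4 holds one.

Which end goes to which atom of the nitrile sulfide? The drawn product tells you. S3 ends up on C1, the carbon with the methyl group, and C2 ends up on C4, the carbon with the hydrogen.

Now read `C[C@@:1]12[S:3][N:5]=[C:2](C(F)F)[C@@H:4]1CCC2=O`. Two rings of five atoms share one edge. The new ring runs from C1 to C4, on to C2, N5 and S3, and back to C1. The shared edge is C4-C1, the old ring's former double bond. C2 keeps its difluoromethyl group and now has a double bond to N5. S3 stays bonded to N5, and the formal charges are gone. What does C1 hold in the product? It holds the methyl carbon, the carbonyl carbon, S3 and C4. C4 keeps its hydrogen, and the carbonyl group still stands next to C1. Both C1 and C4 are stereocentres in the product as drawn.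

A bond's progress is the share made of its change in Wiberg bond order from end to end of the path; the energies, electronic, in the gas phase, at B3LYP-D3(BJ)/def2-SVP, count from the complex of the two partners. The barrier comes to 7.0 kcal/mol, the reaction energy to -40.3 kcal/mol. The saddle point in numbers: C2-C4 2.21 Å (bond order 0.28) and S3-C1 2.98 Å (bond order 0.15). On the mean the two forming bonds have come 22% of their way at the saddle point; the 410 steps of its class computed alike show a median of 27%, eight of ten between 22% and 32%: this step lies at the lower edge of that span. These steps split at their median reaction energy, -33.6 kcal/mol: the more downhill half has its saddle points at a median of 26%, the other half at 29%: in this class the bonds have come less far at the saddle points of the more downhill steps; this step is of the more downhill half. Three classes computed alike, in the order of their median reaction energies, each with that median and with the median of how far the bonds have come at its saddle points: this step's class, 410 steps: -33.6 kcal/mol, 27%; a Wolff rearrangement, 90 steps: -23.2 kcal/mol, 40%; a [2+2] cycloreversion of a beta-lactam to an alkene and an isocyanate, 34 steps: +13.8 kcal/mol, 66%. With the geometries unchanged, a better level, ωB97M-V/def2-TZVP, gives this step a reaction energy of -50.8 kcal/mol. At ωB97M-V/def2-TZVP the median reaction energy for this step's class would be about -44 kcal/mol in place of -33.6 kcal/mol. At ωB97M-V/def2-TZVP the median reaction energy for the Wolff rearrangement would be about -33 kcal/mol in place of -23.2 kcal/mol.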